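Two new bonds have to be made in `C1CC1[C:7](C1CC1)=[S+:1][O-:8].C[C:2]#[C:3]Br>>C[C:2]1=[C:3](Br)[O:8][S:1][C:7]1(C1CC1)C1CC1`: C7-C2 and O8-C3. Nothing on the drawing has to be broken outright. The carbon-sulfur double bond C7-S1 drops to a single bond, and the triple bond C2-C3 ends up as the double bond of the product. C7 carries both cyclopropyl groups, C3 carries the bromine and C2 the methyl group. Sulfur stays attached to C7 and to O8. The product carries a ring of five atoms.

The step drawn here, read from left to right, is a 1,3-dipolar cycloaddition of a sulfine (a thiocarbonyl oxide) to an alkyne.

For anyone planning this reaction, the questions are plain. How high is the barrier? Counted from what? And how much does that figure move when the method or the surroundings change?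

What follows is electronic energy at ωB97M-V/def2-TZVP on geometries from B3LYP-D3(BJ)/def2-SVP in the gas phase wherever nothing else is named, with each barrier counted from the separated molecules. For the climb to the saddle point, the calculation finds a 27.0 kcal/mol barrier in electronic energy above the separated molecules at ωB97M-V/def2-TZVP//B3LYP-D3(BJ)/def2-SVP in the gas phase.

Two partners can also meet and settle into a complex before they react, and the same saddle point, seen from that complex, carries a 31.4 kcal/mol barrier in electronic energy above the complex of the two partners at ωB97M-V/def2-TZVP//B3LYP-D3(BJ)/def2-SVP in the gas phase. The distance between the two starting points has a figure of its own: counted from the complex of the two partners the barrier in electronic energy at B3LYP-D3(BJ)/def2-SVP in the gas phase is 6.4 kcal/mol higher than counted from the separated molecules. One caution: in a basis of this size each partner borrows the other's basis functions once the two are close, which lowers the complex and the transition state by a few kcal/mol against the separated molecules (basis-set superposition).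

Same saddle point, same geometries: what do other methods make of it? Side by side, the barrier in electronic energy above the separated molecules in the gas phase, always with the saddle point and the minima on both sides as optimised at B3LYP-D3(BJ)/def2-SVP, comes to 17.3 kcal/mol at B3LYP-D3(BJ)/def2-SVP, 20.3 kcal/mol at M06-2X/6-31G(d), 23.0 kcal/mol at ωB97X-D/def2-SVP and 27.0 kcal/mol at ωB97M-V/def2-TZVP. Taking the geometry's own method as the reference, going from B3LYP-D3(BJ)/def2-SVP to M06-2X/6-31G(d)//B3LYP-D3(BJ)/def2-SVP, in electronic energy in the gas phase, raises the barrier, counted from the separated molecules, by 3.0 kcal/mol. On the same reference, going from B3LYP-D3(BJ)/def2-SVP to ωB97X-D/def2-SVP//B3LYP-D3(BJ)/def2-SVP, in electronic energy in the gas phase, raises the barrier, counted from the separated molecules, by 5.7 kcal/mol.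

Last come the surroundings. For one solvent, going from the gas phase to a conductor-like polarizable continuum model of toluene at B3LYP-D3(BJ)/def2-SVP, in electronic energy, raises the barrier, counted from the separated molecules, by 1.1 kcal/mol, and going from the gas phase to the SMD (solvation model based on density) continuum model of toluene at B3LYP-D3(BJ)/def2-SVP, in electronic energy, raises the barrier, counted from the separated molecules, by 2.0 kcal/mol. For another, going from the gas phase to a conductor-like polarizable continuum model of acetonitrile at B3LYP-D3(BJ)/def2-SVP, in electronic energy, raises the barrier, counted from the separated molecules, by 1.8 kcal/mol, and going from the gas phase to the SMD (solvation model based on density) continuum model of acetonitrile at B3LYP-D3(BJ)/def2-SVP, in electronic energy, raises the barrier, counted from the separated molecules, by 1.9 kcal/mol.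

Where does the step lead? It ends at the ring `C[C:2]1=[C:3](Br)[O:8][S:1][C:7]1(C1CC1)C1CC1`, with the new bonds C7-C2 and O8-C3 in place. The calculation has a reaction energy in electronic energy between the minima at the two ends of the path at B3LYP-D3(BJ)/def2-SVP in the gas phase that comes to -53.3 kcal/mol. The step has a reaction energy in electronic energy between the minima at the two ends of the path at ωB97M-V/def2-TZVP//B3LYP-D3(BJ)/def2-SVP in the gas phase that comes to -46.4 kcal/mol.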